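The question is what the step `O=[C:9]=[CH:4]/[CH:1]=[CH:2]\[CH:7]=[CH:3]\Oc1ccccc1>>O=[C:9]1[CH:4]=[CH:1][CH:2]=[CH:7][C@H:3]1Oc1ccccc1` does at its labelled atoms, and what the calculation then says of this step and of its class. C9, one reacting atom, is the central carbon of a ketene: it carries a double bond to oxygen and a double bond to C4. C3, the other reacting atom, stands at the opposite end of the chain, is double-bonded to C7, and carries one hydrogen and a phenoxy group attached through its oxygen. As drawn, from left to right, this step is a six-electron ring closure of a dienylketene to a cyclohexa-2,4-dienone. The reactant is an open chain of six carbons, running C9, C4, C1, C2, C7, C3, with double bonds at C9-C4, C1-C2 and C7-C3 and single bonds at C4-C1 and C2-C7. The product is a six-membered ring of these same carbons. C9-C3 forms, and this new bond closes the ring; no bond is gone outright. In the product, C9 is a ketone carbon bonded to its oxygen, C4 and C3. C3 is a stereocentre as drawn, bearing hydrogen, the phenoxy oxygen, C7 and C9. C9-C4, C1-C2 and C7-C3 each drops to a single bond. C4-C1 rises to a double bond, and C2-C7 rises to a double bond. Reaction energies are differences between the reactant and the product, each at its lowest located minimum; the comparison is of electronic energies in the gas phase; the geometries come from B3LYP-D3(BJ)/def2-SVP and stay the same at both levels. At B3LYP-D3(BJ)/def2-SVP this step's reaction energy is -16.8 kcal/mol; at B3LYP-D3(BJ)/def2-TZVP it is -13.7 kcal/mol; that is a shift of +3.1 kcal/mol. For this class (127 counted steps), the median shift is +3.3 kcal/mol and eight of ten fall between +2.5 kcal/mol and +4.2 kcal/mol; among those counted, this step lies inside that span. On a further step of the class, the class's rule gives its reaction energy at B3LYP-D3(BJ)/def2-TZVP as the one at B3LYP-D3(BJ)/def2-SVP plus 3.3 kcal/mol, allowing 0.9 kcal/mol, as far as that span reaches from the median; the margin tells how well the one level can stand in for the other in this class, not how accurate either is. For this step the rule yields -16.8 kcal/mol plus 3.3 kcal/mol, that is -13.5 kcal/mol; the value computed at B3LYP-D3(BJ)/def2-TZVP is -13.7 kcal/mol; the difference, 0.2 kcal/mol, is inside the margin.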